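What do we really mean by "the barrier" of this step, when one saddle point can be quoted as several numbers?

Let us read the drawing first: `CC[C:6](=O)[O:3]/[C:8](C)=[N:2]/c1ccncc1>>CC[C:6](=O)[N:2](c1ccncc1)[C:8](C)=[O:3]`. On the left, C6 bears an ethyl group and a carbonyl oxygen and is tied to O3. O3 links C6 to C8, which carries a methyl group and a double bond to N2. N2 bears the pyridine ring. On the right, N2 holds C6, C8 and the ring, and C8 is a carbonyl carbon with O3 as its oxygen. So the acyl group on O3 has moved to N2: N2-C6 forms and O3-C6 breaks, and C8-O3 rises to a double bond and C8-N2 drops to a single bond.

As drawn, from left to right, this step is a Mumm rearrangement.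

What would one expect from these structures alone? The forecaster reasoned that the cyclic transition state through N2, C8, O3 and C6 would be costly. It thought that the pyridine ring would dampen the nucleophilicity of N2. The forecaster argued that the double bond between C8 and N2 should hold N2 close to C6. It also expected the departure of O3 to be helped, since O3 would become a carbonyl oxygen and no free anion. For the overall energy, the forecaster reasoned that the product should gain an amide-type carbonyl worth more than the imidate it replaces. It thought that the two acyl groups competing for the lone pair on N2 would reduce that gain, and the pyridine ring should draw on the same lone pair. The step was expected to run downhill.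

Now for the numbers. Energies are given in electronic energy at ωB97M-V/def2-TZVP//B3LYP-D3(BJ)/def2-SVP in the gas phase and a barrier is counted from the reactant at its lowest located minimum, unless something else is named. The climb to the saddle point comes out as a 21.1 kcal/mol barrier in electronic energy above the reactant at its lowest located minimum at ωB97M-V/def2-TZVP//B3LYP-D3(BJ)/def2-SVP in the gas phase. The blind forecast of 28.0 kcal/mol for the barrier in electronic energy above the reactant at its lowest located minimum at ωB97M-V/def2-TZVP//B3LYP-D3(BJ)/def2-SVP in the gas phase was 6.9 kcal/mol too high.

Keep the saddle point and change the kind of energy. Zero-point energy comes first, with a 20.7 kcal/mol barrier in electronic energy with zero-point energy above the reactant at its lowest located minimum at ωB97M-V/def2-TZVP//B3LYP-D3(BJ)/def2-SVP in the gas phase. The enthalpy of activation is the enthalpy difference between the saddle point and the reactant, which is the electronic energy gap with zero-point and thermal terms included. Its value here is a 20.2 kcal/mol barrier in enthalpy above the reactant at its lowest located minimum at ωB97M-V/def2-TZVP//B3LYP-D3(BJ)/def2-SVP in the gas phase. Free energy comes next, at a 22.2 kcal/mol barrier in free energy (harmonic, 1 atm) above the reactant at its lowest located minimum at ωB97M-V/def2-TZVP//B3LYP-D3(BJ)/def2-SVP in the gas phase. The other standard state stands at a 22.2 kcal/mol barrier in free energy (harmonic, 1 M) above the reactant at its lowest located minimum at ωB97M-V/def2-TZVP//B3LYP-D3(BJ)/def2-SVP in the gas phase. The low modes get their own treatment in a 21.4 kcal/mol barrier in free energy (low modes after Grimme, 1 atm) above the reactant at its lowest located minimum at ωB97M-V/def2-TZVP//B3LYP-D3(BJ)/def2-SVP in the gas phase. Its partner on the other standard state is a 21.4 kcal/mol barrier in free energy (low modes after Grimme, 1 M) above the reactant at its lowest located minimum at ωB97M-V/def2-TZVP//B3LYP-D3(BJ)/def2-SVP in the gas phase.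

Next, the starting point. The path begins at a minimum of its own. From that zero the calculation counts an 18.4 kcal/mol barrier in electronic energy above the minimum at the reactant end of the path at ωB97M-V/def2-TZVP//B3LYP-D3(BJ)/def2-SVP in the gas phase.

Where does the step lead? The step shows a reaction energy that comes to -10.0 kcal/mol in electronic energy between the reactant and the product, each at its lowest located minimum at ωB97M-V/def2-TZVP//B3LYP-D3(BJ)/def2-SVP in the gas phase. For the energy of the whole step, the blind forecast of -13.0 kcal/mol for the reaction energy in electronic energy between the reactant and the product, each at its lowest located minimum at ωB97M-V/def2-TZVP//B3LYP-D3(BJ)/def2-SVP in the gas phase was 3.0 kcal/mol too low. The path has a reaction energy that comes to -11.5 kcal/mol in electronic energy between the minima at the two ends of the path at ωB97M-V/def2-TZVP//B3LYP-D3(BJ)/def2-SVP in the gas phase. The geometry method has a reaction energy that comes to -12.7 kcal/mol in electronic energy between the minima at the two ends of the path at B3LYP-D3(BJ)/def2-SVP in the gas phase.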